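Which groups sit at the reacting atoms? In the step `C[C:5]1=[C:10](C#N)[C@@:3]2(Cl)[CH:8]=[CH:2][C@@H:4]1[CH2:6][CH2:11]2>>C[c:5]1[cH:4][cH:2][cH:8][c:3](Cl)[c:10]1C#N.[CH2:6]=[CH2:11]`, C3 carries a chlorine atom and C4 a hydrogen atom, while C6 and C11 are methylene carbons. C3 has C10 as a neighbour, and C10 bears the cyano group; C4 has C5 as a neighbour, and C5 bears the methyl group. The step drawn here, read from left to right, is a retro-Diels-Alder loss of an alkene from a bicyclooctadiene to an arene.

What is the molecule on the left? It is one bicyclic compound with C3 and C4 as its bridgeheads. Three two-carbon bridges join these atoms: C10 and C5 with a double bond, C8 and C2 with a second double bond, and C11 and C6 with a single bond.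

What stands on the right? There are two molecules: a benzene ring of C3, C8, C2, C4, C5 and C10, with the chlorine, cyano and methyl groups on the neighbouring carbons C3, C10 and C5, and ethene, made of C6 and C11.

Which bonds go, and which appear? C3-C11 breaks and C4-C6 breaks, which frees the saturated bridge at both ends. No bond forms between atoms that were apart. C6-C11 rises to a double bond. In the ring, C3-C8, C3-C10, C2-C4 and C4-C5 gain double-bond character, while C8-C2 and C5-C10, double on the left, become ring bonds of the arene.

Reaction energies are differences between the separate, relaxed molecules of the two sides; the geometries come from B3LYP-D3(BJ)/def2-SVP and stay the same at both levels; the energies are electronic, in the gas phase. This step's reaction energy is 2.1 kcal/mol at B3LYP-D3(BJ)/def2-SVP and 5.7 kcal/mol at ωB97M-V/def2-TZVP, a shift of +3.6 kcal/mol. Within the class, over 174 counted steps, the shift has a median of +3.6 kcal/mol, eight of ten from +2.5 kcal/mol to +5.3 kcal/mol; among those counted, this step lies inside that span. For a further step in this class, the class's rule gives that step's reaction energy at ωB97M-V/def2-TZVP as the one at B3LYP-D3(BJ)/def2-SVP plus 3.6 kcal/mol, usually to within 1.7 kcal/mol, that span's farthest reach from its median; the margin tells how well the one level can stand in for the other in this class, not how accurate either is. On this step 2.1 kcal/mol plus 3.6 kcal/mol gives 5.7 kcal/mol, which is the value computed at ωB97M-V/def2-TZVP to the tenth; the rule aside, 3.6 kcal/mol separates the value at B3LYP-D3(BJ)/def2-SVP from the value at ωB97M-V/def2-TZVP.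

How often such an estimate holds was counted on some computed cases of the class; for further cases it may hold less often.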